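`c1coc(-[c:1]2[n:3][n:8][cH:5][n:2][n:6]2)n1.[CH:11]#[CH:4]>>c1coc([C@@:1]23[N:3]=[N:8][C@@H:5]([N:2]=[N:6]2)[CH:11]=[CH:4]3)n1`

`C1CC1[c:1]1[n:3][n:8][cH:5][n:2][n:6]1.[CH:11]#[CH:4]>>C1CC1[C@@:1]12[N:3]=[N:8][C@@H:5]([N:2]=[N:6]1)[CH:11]=[CH:4]2`

Read from left to right, both reactions drawn here are of one class: each is a Diels-Alder reaction of an azine with an alkyne.

One group is changed between the two structures: C1 of the oxazol-2-yl member carries a five-membered ring of three carbons, one nitrogen and one oxygen, bound through the carbon that lies between its oxygen and its nitrogen, and C1 of the cyclopropyl member carries a three-membered carbon ring. Every other atom is the same in both. The azine is a six-membered ring running C1, N3, N8, C5, N2, N6, with four nitrogens and two carbons; C5 bears a hydrogen. The alkyne is ethyne, C11 bonded to C4 by a triple bond, each carbon with one hydrogen. In both members two new bonds form, C5-C11 and C1-C4, and, as drawn, no bond breaks. C5-N2, C5-N8, N6-C1 and N3-C1 each drop to a single bond, N2-N6 and N8-N3 each rise to a double bond, and C11-C4 drops to a double bond. The changed group stands directly on a reacting atom, C1, which gains a bond. Each product is a bicycle in which C1 and C5 are bridgeheads joined by three two-atom bridges: N8-N3, N2-N6 and C11-C4. C1 keeps its group there.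

No structure is optimised anew for the other kind of energy: geometries and harmonic frequencies are those of B3LYP-D3(BJ)/def2-SVP; gaps of 1.0 kcal/mol or less are left uncalled; the level and the medium stay the same throughout: B3LYP-D3(BJ)/def2-SVP, in the gas phase; both members' barriers are counted from the separated molecules; to get the zero-point-corrected energy, the harmonic vibrations' zero-point energy is added to the electronic energy.

In electronic energy one finds a barrier of 12.8 kcal/mol for the oxazol-2-yl member and of 14.8 kcal/mol for the cyclopropyl member: the oxazol-2-yl member has the lower barrier, by 2.0 kcal/mol.

The barriers in the zero-point-corrected energy are 14.0 kcal/mol for the oxazol-2-yl member and 15.9 kcal/mol for the cyclopropyl member; between the two lies a gap of 1.9 kcal/mol, the oxazol-2-yl member being the lower.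

Going from electronic energy to the zero-point-corrected energy, the barrier of the oxazol-2-yl member moves by +1.2 kcal/mol, that of the cyclopropyl member by +1.1 kcal/mol; the cyclopropyl member's barrier less the oxazol-2-yl member's makes a gap of +2.0 kcal/mol before the change and of +1.9 kcal/mol after, a move of 0.1 kcal/mol.

Over 50 counted pairs, made of 50 reactions of this class, the median size of a barrier's move is 1.2 kcal/mol, that of a gap's move 0.1 kcal/mol; 0.3 kcal/mol or less is the move of eight gaps in ten; counted over the 22 pairs whose gap is called in electronic energy: the same order in the zero-point-corrected energy in 22, the other order in none, too close to call in none; this pair is among those counted.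

When a further pair of the class is taken up, the estimate of the gap in the zero-point-corrected energy is the gap in electronic energy, to within 0.3 kcal/mol in eight cases of ten; a barrier by itself moves by 1.2 kcal/mol in the median, at least twice as far as a gap (0.1 kcal/mol); how true the harmonic treatment is lies outside these numbers.

The gap of this pair moves by 0.1 kcal/mol, which lies within the 0.3 kcal/mol that covers eight cases of ten; and the order stands: the lower barrier is the oxazol-2-yl member's in electronic energy and in the zero-point-corrected energy.

How often such an estimate holds was counted on some computed cases of the class; for further cases it may hold less often.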